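Which bonds change when this allyl group passes from oxygen to sulfur, and how high is the barrier?

Good question, and we can begin with the drawing, `Fc1c(F)c(F)c(S[C:5]([O:6][CH2:7][CH:3]=[CH2:8])=[S:1])c(F)c1F>>Fc1c(F)c(F)c(S[C:5](=[O:6])[S:1][CH2:8][CH:3]=[CH2:7])c(F)c1F`. Look at the groups around the reacting atoms on the left. C5 carries three heteroatoms: S1 by a double bond, O6 by a single bond, and an unlabelled sulfur atom that links C5 to a benzene ring with fluorine on all five remaining carbons. O6 carries the allyl group: C7 is its methylene next to oxygen, C3 is its middle carbon with one hydrogen, and C8 is the methylene end of its double bond. Read along the chain and you meet six atoms, S1, C5, O6, C7, C3 and C8, with S1 at one end and C8 at the other.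

The step drawn here, read from left to right, is a concerted [3,3] rearrangement of an O-allylic thiono compound to the S-allylic thiolo compound.

Now take the bonds one by one. S1-C8 forms, joining the two ends of that chain, and O6-C7 breaks. C5-O6 rises to a double bond, while S1-C5 drops to a single bond. In the allyl part, C7-C3 rises to a double bond and C3-C8 drops to a single bond. At the saddle point the reacting atoms form a ring of six atoms, a boat. What is new in the product is a carbonyl oxygen, O6, on C5, which now bears two sulfur atoms; S1 holds the allyl group through C8, and C7 is now the methylene end of the double bond.

Counted from the reactant at its lowest located minimum: electronic energies, gas phase, geometries from B3LYP-D3(BJ)/def2-SVP throughout. At B3LYP-D3(BJ)/def2-SVP this step's barrier is 22.4 kcal/mol, at B3LYP-D3(BJ)/def2-TZVP 21.6 kcal/mol: a move by -0.8 kcal/mol. Its class, 201 steps computed alike, has a median of -1.4 kcal/mol for that change, with eight of ten from -2.1 kcal/mol to -0.8 kcal/mol: this step lies at the upper edge of that span. For a next step of this class computed alike, add the class's median to its barrier at B3LYP-D3(BJ)/def2-SVP and allow 0.7 kcal/mol either way for the barrier at B3LYP-D3(BJ)/def2-TZVP: it held in eight of ten or more of these steps. Left as it stands, this step's 22.4 kcal/mol at B3LYP-D3(BJ)/def2-SVP lies 0.8 kcal/mol from its barrier at B3LYP-D3(BJ)/def2-TZVP; the sum with the median, 21.0 kcal/mol, is 0.6 kcal/mol off, within the allowance. This step belongs to the 201 steps counted.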